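Note to self, the step as drawn: `CNC(=O)[C:5](/[CH:1]=[CH:6]/COC[CH:8]=[CH2:7])=[CH2:9]>>CNC(=O)[C:5]1=[CH:1][C@@H:6]2COC[C@H:8]2[CH2:7][CH2:9]1`. C5 carries the methylamide group and holds a methylene end, C9, by a double bond. C1 sits next to C5, bears one hydrogen and is double-bonded to C6. C6 carries the tether: a methylene, an oxygen, another methylene, then C8. C8 bears one hydrogen and is double-bonded to C7, a second methylene end. Apart from the tether, the methylamide group is the one substituent on the four-carbon chain C9, C5, C1, C6.

Now what has to change. C6-C8 forms, and C9-C7 forms. C1-C5 rises to a double bond. C6-C1 drops to a single bond, C5-C9 drops to a single bond and C8-C7 drops to a single bond. The product has two rings sharing an edge: a six-membered all-carbon ring that holds the methylamide group, and a five-membered ring that holds the oxygen. As drawn, from left to right, this step is an intramolecular Diels-Alder reaction. In the calculation the transition state is trans, with a trans ring fusion at the saddle point.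

So what is "the barrier" of this one saddle point? In which kind of energy, counted from which zero, at which level? And how far does the number move when the level changes?

Convention for these notes: the level is ωB97M-V/def2-TZVP//B3LYP-D3(BJ)/def2-SVP in the gas phase, the energies are given in electronic energy and a barrier is counted from the reactant at its lowest located minimum, unless something else is named. On that footing the step carries a barrier of 23.5 kcal/mol at ωB97M-V/def2-TZVP//B3LYP-D3(BJ)/def2-SVP in the gas phase, in electronic energy, above the reactant at its lowest located minimum.

What do the other levels say? Level after level on the same structures (the saddle point and the minima on both sides, from B3LYP-D3(BJ)/def2-SVP), the barrier in electronic energy above the reactant at its lowest located minimum in the gas phase reads 19.5 kcal/mol at B3LYP-D3(BJ)/def2-SVP, 20.9 kcal/mol at B3LYP-D3(BJ)/def2-TZVP, 17.3 kcal/mol at PBE0-D3(BJ)/def2-SVP, 23.1 kcal/mol at ωB97X-D/def2-SVP and 23.5 kcal/mol at ωB97M-V/def2-TZVP.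

What does each swap do, taken against the level that made the geometries? Going from B3LYP-D3(BJ)/def2-SVP to B3LYP-D3(BJ)/def2-TZVP//B3LYP-D3(BJ)/def2-SVP, in electronic energy in the gas phase, raises the barrier, counted from the reactant at its lowest located minimum, by 1.4 kcal/mol. Next, going from B3LYP-D3(BJ)/def2-SVP to PBE0-D3(BJ)/def2-SVP//B3LYP-D3(BJ)/def2-SVP, in electronic energy in the gas phase, lowers the barrier, counted from the reactant at its lowest located minimum, by 2.2 kcal/mol. Then, going from B3LYP-D3(BJ)/def2-SVP to ωB97X-D/def2-SVP//B3LYP-D3(BJ)/def2-SVP, in electronic energy in the gas phase, raises the barrier, counted from the reactant at its lowest located minimum, by 3.6 kcal/mol.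

Where does the step lead? The path shows a reaction energy of -37.3 kcal/mol at B3LYP-D3(BJ)/def2-SVP in the gas phase, in electronic energy, between the minima at the two ends of the path. The path also shows a reaction energy of -39.9 kcal/mol at ωB97M-V/def2-TZVP//B3LYP-D3(BJ)/def2-SVP in the gas phase, in electronic energy, between the minima at the two ends of the path.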